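`COC(=O)c1ccc([C:4]2=[C:9](C)[CH2:8]O[CH2:7]2)cc1`

A: Start with the drawing. C7 and C8 are the two saturated ring carbons, each bonded to the ring oxygen and each bearing two hydrogens. C4, next to C7, carries the aryl group with its ester group. C9, next to C8, carries a methyl group, and C4 and C9 share the ring double bond.

B: And the step itself?

A: The reaction: `COC(=O)c1ccc([C:4]2=[C:9](C)[CH2:8]O[CH2:7]2)cc1>>COC(=O)c1ccc(-[c:4]2[c:9](C)[cH:8]o[cH:7]2)cc1.[H][H]`. As drawn, from left to right, this step is a loss of dihydrogen from a five-membered ring (a 1,4-elimination across the ring).

B: Which bonds are drawn as changing?

A: C8 gives up H8, C7 gives up H7, and the H8-H7 bond forms.

B: What would one expect from these structures alone?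

A: The forecaster reasoned that both carbon-hydrogen bonds would break and the H8-H7 bond would form through a single cyclic transition state. It reasoned that no intermediate would appear, so the path should run in one stage.

B: And the height of the barrier?

A: The forecaster expected a costly step because two strong carbon-hydrogen bonds would have to stretch at once. It thought the forming bond would repay that only late.

B: What of the aryl and methyl groups?

A: The forecaster reasoned that the aryl group would withdraw mildly and the methyl group would donate mildly. Those effects should nearly cancel, so the two carbon-hydrogen bonds should break together.

B: And the position of the transition state?

A: The forecaster judged that a step near thermoneutral or mildly uphill should have a central transition state.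

B: Now to the calculation. Which conventions apply?

A: Unless something else is named, an energy here is an electronic energy at B3LYP-D3(BJ)/def2-SVP in the gas phase, and a barrier is counted from the minimum at the reactant end of the path. Likewise, the charges are IAO charges and the bond orders are of Wiberg's kind, in the IAO basis.

B: Where does the transition state lie?

A: The transition state lies at 37% of the stretch of the path in which the bonds change. Look at H8-H7, H8-C8 and C7-H7 there: 37% into the stretch of the path in which the bonds change, the electronic energy at B3LYP-D3(BJ)/def2-SVP in the gas phase stands at 51.0 kcal/mol above the minimum at the reactant end of the path; H8-H7 is 1.05 Å long (bond order 0.43), H8-C8 is 1.52 Å long (0.45), C7-H7 is 1.50 Å long (0.46).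

B: How high is that climb?

A: The climb comes out as a barrier in electronic energy above the minimum at the reactant end of the path at B3LYP-D3(BJ)/def2-SVP in the gas phase that comes to 51.0 kcal/mol. Beside it stands a barrier in electronic energy above the minimum at the reactant end of the path at ωB97M-V/def2-TZVP//B3LYP-D3(BJ)/def2-SVP in the gas phase that comes to 54.0 kcal/mol. The blind forecast of 58.0 kcal/mol for the barrier in electronic energy above the minimum at the reactant end of the path at B3LYP-D3(BJ)/def2-SVP in the gas phase came out 7.0 kcal/mol too high.

B: And its position?

A: The blind forecast that the transition state would be central holds: judged by how far the bond changes have come, the transition state is central.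

B: Do H8-C8 and C7-H7 change together or one after the other?

A: Along the path H8-C8 and C7-H7 change together. The blind forecast that the two bonds would change together along the path is left without a verdict here. As for the shape of the path, the forecast that the path would run in one stage holds: along the path the bonds change in one stage.

B: Take H8-H7 once more, on the product side of the saddle point.

A: Here H8-H7 stands beside H8-C8 and C7-H7: 98% into the stretch of the path in which the bonds change, the electronic energy at B3LYP-D3(BJ)/def2-SVP in the gas phase stands at 24.4 kcal/mol above the minimum at the reactant end of the path; H8-H7 is 0.77 Å long (bond order 0.93), H8-C8 is 2.13 Å long (0.04), C7-H7 is 2.12 Å long (0.05). At 98% of that stretch the path is not yet at its end: the energy there lies 11.2 kcal/mol above the minimum at the product end of the path. The calculation gives a reaction energy in electronic energy between the minima at the two ends of the path at B3LYP-D3(BJ)/def2-SVP in the gas phase that comes to 13.2 kcal/mol.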